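Looking at `C=C[N:6]=[N+:2]=[N-:1].O=C1OC[CH:4]=[CH:5]1>>C=C[N:6]1[N:2]=[N:1][C@@H:4]2COC(=O)[C@H:5]12`, the forecaster thought first of the azide end of one molecule meeting the ring double bond of the other.

As drawn, from left to right, this step is a 1,3-dipolar cycloaddition of an azide to an alkene. Partner A is `C=C[N:6]=[N+:2]=[N-:1]`, which bears N1, N2 and N6, and partner B is `O=C1[CH:5]=[CH:4]CO1`, which bears C4 and C5. In the drawing, N1 is the terminal nitrogen of the azide and N6 carries the vinyl group. Partner B has a five-membered ring with the ester group built into it. C5 stands next to the ester carbonyl carbon and C4 next to the ring methylene. Two bonds form, N6-C5 and N1-C4, and no bond breaks as drawn. The product carries a new five-membered ring made of N6, N2, N1, C4 and C5, fused to the ring of partner B.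

The forecaster reasoned that the carbonyl would polarize the ring double bond, with C4 the more electrophilic end and C5 the place where negative charge would build. It mistook N1 for the nucleophilic end of the azide and N6 for the electrophilic end, though in an azide the substituted nitrogen is the nucleophilic end and the terminal nitrogen the electrophilic one. The forecaster concluded that pairing N1 with C4 and N6 with C5 should give unequal bonds at the transition state, with N1-C4 the shorter and N6-C5 trailing. For the height of the climb, it reasoned that the azide would have to bend and the alkene would lose conjugation. It also expected a free-energy cost for bringing two molecules together, and it thought the carbonyl should lower the intrinsic barrier. The forecaster pictured both forming bonds still long and the pi systems only partly disrupted at the saddle point, and it concluded that the transition state should lie in the middle of the path.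

Now to the computed structures. In the calculation, the path has a single stage, and its saddle point has a single imaginary frequency of 395i cm-1. The geometry there has an N6-C5 distance of 2.11 Å at the transition state, and the forecast of 2.35 Å for N6-C5 turned out 0.24 Å too long. Now the terminal nitrogen: the optimised structure has an N1-C4 distance of 2.07 Å. The forecast of 2.10 Å for N1-C4 turned out 0.03 Å too long, which counts as a hit. The path ends with an N6-C5 distance of 1.46 Å at the product end of the path and an N1-C4 distance of 1.49 Å. The motion across the saddle point can be read as well: of the stretching of the two forming bonds in the imaginary mode, N6-C5 makes up 39%.

Distances are one measure, and bonding is another. Charges are IAO charges and bond orders are Wiberg bond orders in the IAO basis, at B3LYP-D3(BJ)/def2-SVP. The saddle point has an N6-C5 bond order of 0.33 at the transition state and an N1-C4 bond order of 0.40. The azide chain shows an N6-N2 bond order of 1.40 and an N2-N1 bond order of 2.08, and the old ring double bond shows a C5-C4 bond order of 1.45. N6-C5 has covered 35% of the way to its product bond order, and N1-C4 has covered 41% of the way to its product bond order. The two forming bonds have made 38% of their change in bond order on average. The blind forecast that the transition state would be central does not hold: the saddle point is early.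

What remains is the cost of reaching this geometry. The setting, unless another is named: free energy (harmonic, 1 atm), PBE0-D3(BJ)/def2-TZVP//B3LYP-D3(BJ)/def2-SVP, the gas phase, with a barrier measured from the separated molecules. As for the frontier orbitals, the gap from the HOMO of partner B to the LUMO of partner A at B3LYP-D3(BJ)/def2-SVP, 6.5 eV, is larger than the gap from the HOMO of partner A to the LUMO of partner B at B3LYP-D3(BJ)/def2-SVP, 5.1 eV. The climb can be split by partner: the 23.3 kcal/mol of electronic energy to distort partner A, the 8.5 kcal/mol of electronic energy to distort partner B and the electronic interaction energy of -18.5 kcal/mol between them add up to the barrier of 13.3 kcal/mol in electronic energy above the separated molecules at B3LYP-D3(BJ)/def2-SVP in the gas phase. The whole step, from the two molecules to the fused ring, carries a reaction energy of -10.6 kcal/mol at PBE0-D3(BJ)/def2-TZVP//B3LYP-D3(BJ)/def2-SVP in the gas phase, in free energy (harmonic, 1 atm), between the separate, relaxed molecules of the two sides. In free energy, the calculation arrives at a barrier of 30.3 kcal/mol at PBE0-D3(BJ)/def2-TZVP//B3LYP-D3(BJ)/def2-SVP in the gas phase, in free energy (harmonic, 1 atm), above the separated molecules. The blind forecast of 27.0 kcal/mol for the barrier in free energy (harmonic, 1 atm) above the separated molecules at PBE0-D3(BJ)/def2-TZVP//B3LYP-D3(BJ)/def2-SVP in the gas phase turned out 3.3 kcal/mol too low.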